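The bonds to be made in `Clc1ccc([CH:7]=[N+:8]=[N-:5])cc1.CC(=O)[C:4]#[CH:1]>>CC(=O)[C:4]1=[CH:1][N:5]=[N:8][C@@H:7]1c1ccc(Cl)cc1` are C7-C4 and N5-C1. Among the bonds of the reactants, none is broken outright. C7 is the diazo carbon: it carries one hydrogen and the para-chlorophenyl group and is doubly bonded to N8, which bears the formal positive charge, and N8 is doubly bonded to the terminal N5, which bears the formal negative charge. In the other reactant, C4 and C1 share a triple bond; C4 carries the acetyl group and C1 carries a hydrogen. The pairing as drawn is specific: the diazo carbon C7 joins the acetyl-bearing C4, and the terminal nitrogen N5 joins the hydrogen-bearing C1. Those two new bonds close a five-membered ring in the product, running from C4 through C1, N5, N8 and C7 and back to C4. The bonds already present adjust to this. C7-N8 drops to a single bond, and C4-C1 drops to a double bond from the triple bond of the reactant. N5-N8 is drawn as a double bond in the diazo reactant and in the product. The formal charges on N8 and N5 are gone in the product as drawn, and C7 is now a stereocentre, bonded to hydrogen, the aryl ring, N8 and C4. At the saddle point the reacting atoms C7, C4, C1, N5 and N8 form a ring of five atoms. How high is the barrier to this closure?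

Energies are electronic, at B3LYP-D3(BJ)/def2-SVP; the barrier is counted from the complex of the two partners; each number in a solvent rests on single points at the gas-phase geometries and is set against the gas phase; 0.5 kcal/mol or less counts as about the same. For this step the calculation finds a barrier of 15.1 kcal/mol in the gas phase. C1 keeps its hydrogen and has N5 as a new neighbour in the product. With the conductor-like model, acetonitrile raises the barrier by 0.3 kcal/mol; toluene raises it by 0.2 kcal/mol: both count as about the same as in the gas phase. C4 stays bonded to the acetyl carbon in reactant and product, and its new neighbour is C7. With SMD, acetonitrile raises the barrier by 0.3 kcal/mol; toluene leaves it unchanged to the tenth of a kcal/mol: both count as about the same as in the gas phase. In the product as drawn, N8 stands in the ring between N5 and C7. Which of the two continuum models is used, the conductor-like one or SMD, moves the barrier by no more than 0.5 kcal/mol for either solvent. The chlorine atom is bonded to the aryl ring para to the carbon that carries C7, and none of its bonds changes. The charges are IAO charges. The labelled atoms are C7, the diazo carbon, N8 and N5, its nitrogens, and C4 and C1, the alkyne carbons; at these atoms C7-C4 and N5-C1 form, C7-N8 drops to a single bond and C4-C1 drops to a double bond. The labelled atoms bear 0.20 e less charge, whatever its sign, at the transition state than at the reactant end of the path. Of every 100 steps computed alike whose labelled atoms bear over 0.10 e less charge, signs aside, at the transition state, acetonitrile in the conductor-like model lowers the barrier in 31, leaves it about the same in 38 and raises it in 31: this step is one of the 38 with about the same barrier; in SMD acetonitrile leaves this step's barrier about the same.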